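Look at the groups in `COC(=O)[C:9]#[N+:5][N-:4]C.CO[C:7](C)=[CH2:3]>>COC(=O)[C:9]1=[N:5][N:4](C)[CH2:3][C@:7]1(C)OC`. An ester group sits on C9, a methyl group sits on N4, and N5 stands between those two atoms. On the other partner, C7 bears a methoxy group and a methyl group, and C3 is a bare methylene end. C9-C7 and N4-C3 are the two new bonds, C9-N5 drops to a double bond, and C7-C3 drops to a single bond. The product ring holds five atoms: C9, N5, N4, C3 and C7.

As drawn, from left to right, this step is a 1,3-dipolar cycloaddition of a nitrile imine to an alkene.

The forecaster reasoned that the methoxy group made the alkene strongly donating and that the ester group made the nitrile imine accepting. The frontier-orbital gap should then be small. The barrier should sit lower than for an unactivated alkene. The forecaster judged that the linear high-energy nitrile imine had little to lose on bending. The forecaster expected a strongly negative reaction energy. It reasoned that a carbon-carbon pi bond and the cumulated dipole would be traded for two new sigma bonds and a carbon-nitrogen double bond. The new quaternary C7 next to the ester-bearing C9 should trim that gain somewhat.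

How high is the climb? One saddle point can carry several honest numbers, so the kind of energy has to be named each time. Here the level is ωB97M-V/def2-TZVP//B3LYP-D3(BJ)/def2-SVP in the gas phase, energies are told in electronic energy and a barrier is measured from the separated molecules, save where something else is named. For this step the calculation gives a barrier that comes to 14.3 kcal/mol above the separated molecules, in electronic energy at ωB97M-V/def2-TZVP//B3LYP-D3(BJ)/def2-SVP in the gas phase. The blind forecast of 10.0 kcal/mol for the barrier in electronic energy above the separated molecules at ωB97M-V/def2-TZVP//B3LYP-D3(BJ)/def2-SVP in the gas phase proved 4.3 kcal/mol too low.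

Now go from one kind of energy to the next. With zero-point energy in the count, the saddle point has a barrier that comes to 15.1 kcal/mol above the separated molecules, in electronic energy with zero-point energy at ωB97M-V/def2-TZVP//B3LYP-D3(BJ)/def2-SVP in the gas phase. Enthalpy comes next, with a barrier that comes to 14.5 kcal/mol above the separated molecules, in enthalpy at ωB97M-V/def2-TZVP//B3LYP-D3(BJ)/def2-SVP in the gas phase. Harmonic free energy gives a barrier that comes to 28.4 kcal/mol above the separated molecules, in free energy (harmonic, 1 atm) at ωB97M-V/def2-TZVP//B3LYP-D3(BJ)/def2-SVP in the gas phase.

The treatment of low modes after Grimme gives each vibration an entropy between that of a harmonic oscillator and that of a free rotor, the softer the vibration the closer to the rotor, while zero-point energy and enthalpy stay harmonic. That treatment gives a barrier that comes to 28.8 kcal/mol above the separated molecules, in free energy (low modes after Grimme, 1 atm) at ωB97M-V/def2-TZVP//B3LYP-D3(BJ)/def2-SVP in the gas phase.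

The last choice is the standard state. For the harmonic treatment on the molar standard state, the calculation has a barrier that comes to 26.5 kcal/mol above the separated molecules, in free energy (harmonic, 1 M) at ωB97M-V/def2-TZVP//B3LYP-D3(BJ)/def2-SVP in the gas phase. With the Grimme treatment on that standard state, the saddle point shows a barrier that comes to 26.9 kcal/mol above the separated molecules, in free energy (low modes after Grimme, 1 M) at ωB97M-V/def2-TZVP//B3LYP-D3(BJ)/def2-SVP in the gas phase.

What does the step give back once the ring is closed? The product is `COC(=O)C1=NN(C)C[C@]1(C)OC`. The path has a reaction energy that comes to -49.7 kcal/mol between the minima at the two ends of the path, in electronic energy at B3LYP-D3(BJ)/def2-SVP in the gas phase. The same path shows a reaction energy that comes to -56.9 kcal/mol between the minima at the two ends of the path, in electronic energy at ωB97M-V/def2-TZVP//B3LYP-D3(BJ)/def2-SVP in the gas phase. The separated molecules give a reaction energy that comes to -64.7 kcal/mol between the separate, relaxed molecules of the two sides, in electronic energy at ωB97M-V/def2-TZVP//B3LYP-D3(BJ)/def2-SVP in the gas phase. The blind forecast of -48.0 kcal/mol for the reaction energy in electronic energy between the separate, relaxed molecules of the two sides at ωB97M-V/def2-TZVP//B3LYP-D3(BJ)/def2-SVP in the gas phase proved 16.7 kcal/mol too high.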